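`C[C:7](=O)[NH:3]N[CH:8]=[O:2]`

Start with the bookkeeping, class. N3-C8 forms, C7-O2 forms, and N3-C7 breaks. Write the reactant down, `C[C:7](=O)[NH:3]N[CH:8]=[O:2]`, and beside it the product, `C[C:7](=O)[O:2][CH:8]1N[NH:3]1`.

Read the reactant as drawn. C7 is the carbonyl carbon of the acetyl group, and it is bonded to N3. N3 is bonded to a second nitrogen, and that nitrogen carries the formyl group, whose carbon is C8 and whose oxygen is O2. Now read the product. C8 sits in a ring of three atoms with both nitrogens, and O2 has become the bridging oxygen of an acetate ester that hangs on C8. So the acetyl group has left nitrogen and arrived on oxygen. What happens to the formyl carbonyl? C8-O2 drops to a single bond.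

Which atoms do the work? They are N3, C7, O2 and C8, and at the transition state these reacting atoms form a ring of four atoms.

That leaves you with questions which the drawing alone does not answer. Where on the path does the transition state lie? How high is it? Does the ring closure at C8 come along with the arrival of the acetyl group on O2, or do the two new bonds change one after the other?

Two conventions, then we walk. On the words for bonding, by bond order is meant the Wiberg bond order in the IAO basis, by charge the IAO charge. On the energies, what follows is electronic energy at B3LYP-D3(BJ)/def2-SVP in the gas phase wherever nothing else is named, with each barrier counted from the minimum at the reactant end of the path.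

Take a point on the reactant side of the stretch, and look at all three distances around N3 and C7: at 26% of the stretch of the path in which the bonds change the electronic energy at B3LYP-D3(BJ)/def2-SVP in the gas phase is 64.3 kcal/mol above the minimum at the reactant end of the path, with N3-C8 at 1.71 Å (bond order 0.41), C7-O2 at 2.19 Å (0.08), N3-C7 at 1.53 Å (0.84).

Keep your eye on the same three bonds and ask where the top is. In the calculation, the transition state lies at 48% of the stretch of the path in which the bonds change. How high is that? The path's own level yields a barrier in electronic energy above the minimum at the reactant end of the path at B3LYP-D3(BJ)/def2-SVP in the gas phase that comes to 76.2 kcal/mol. A second energy evaluation on the same geometries returns a barrier in electronic energy above the minimum at the reactant end of the path at ωB97M-V/def2-TZVP//B3LYP-D3(BJ)/def2-SVP in the gas phase that comes to 71.4 kcal/mol.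

Now cross over to the product side. What should you look at there? Look at the acetyl carbon C7, which has N3 on one hand and O2 on the other, and at the three-membered ring around C8. Here is where the atoms stand: at 76% of the stretch of the path in which the bonds change the electronic energy at B3LYP-D3(BJ)/def2-SVP in the gas phase is 60.2 kcal/mol above the minimum at the reactant end of the path, with N3-C8 at 1.43 Å (bond order 0.96), C7-O2 at 1.52 Å (0.78), N3-C7 at 2.13 Å (0.14).

One question is still open, the one about the two new bonds. Do they change in one motion, or in sequence? As computed, along the path N3-C8 changes before C7-O2.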